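`O=[S:6]1(=O)[CH2:4][CH:1]=[CH:3][C@H:2]1OC(F)(F)F>>O=[S:6]=O.FC(F)(F)O/[CH:2]=[CH:3]/[CH:1]=[CH2:4]`

`O=[S:6]1(=O)[CH2:4][CH:1]=[CH:3][C@H:2]1c1ccc(Br)cc1>>O=[S:6]=O.Brc1ccc(/[CH:2]=[CH:3]/[CH:1]=[CH2:4])cc1`

One class holds both reactions shown: taken from left to right as drawn, either one is a cheletropic loss of sulfur dioxide from a 3-sulfolene to a diene.

The trifluoromethoxy member and the 4-bromophenyl member share one ring and one set of bond changes. Each left-hand side is a single molecule: a five-membered ring of one sulfur and four carbon atoms, with two oxygen atoms on the sulfur. In this ring S6 is bonded to the methylene carbon C4 and to the substituted carbon C2, and the double bond lies between C1 and C3. Each right-hand side holds two molecules: sulfur dioxide, made up of S6 and its two oxygen atoms, and an open-chain diene with the carbon sequence C2, C3, C1, C4. The bonds C4-S6 and C2-S6 are gone on the right-hand side. C4-C1 rises to a double bond, C3-C2 rises to a double bond, and C1-C3 drops to a single bond. The one group that is changed stands on C2: a trifluoromethoxy group, attached through its oxygen atom, in the trifluoromethoxy member, and a 4-bromophenyl group, attached through a ring carbon, in the 4-bromophenyl member. On the left-hand side this group sits on C2, an atom of the breaking C2-S6 bond. On the right-hand side it sits on C2, at one end of the diene, an atom of the new C3-C2 double bond.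

The reaction energies compared are electronic ones, for the gas phase; which member has the lower, that is the more negative, reaction energy is said only for differences above 1.0 kcal/mol; structures are not part of the comparison: reactants and products are those optimised at B3LYP-D3(BJ)/def2-SVP for both levels; right-hand side less left-hand side, taken between the separate, relaxed molecules of the two sides: that is either member's reaction energy.

The trifluoromethoxy member has a reaction energy of 0.8 kcal/mol at B3LYP-D3(BJ)/def2-SVP, the 4-bromophenyl member one of 3.4 kcal/mol; the trifluoromethoxy member's reaction energy is the lower of the two, by 2.6 kcal/mol.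

At B3LYP-D3(BJ)/def2-TZVP the trifluoromethoxy member shows a reaction energy of 5.5 kcal/mol, the 4-bromophenyl member one of 7.4 kcal/mol: a difference of 1.9 kcal/mol, and the trifluoromethoxy member lies lower.

Run the 4-bromophenyl member's reaction forwards and the trifluoromethoxy member's backwards, on paper: the energy of that exchange is the 4-bromophenyl member's reaction energy less the trifluoromethoxy member's.

On going from B3LYP-D3(BJ)/def2-SVP to B3LYP-D3(BJ)/def2-TZVP the reaction energy of the trifluoromethoxy member shifts by +4.7 kcal/mol, the one of the 4-bromophenyl member by +4.0 kcal/mol; the difference reads +2.6 kcal/mol at B3LYP-D3(BJ)/def2-SVP and +1.9 kcal/mol at B3LYP-D3(BJ)/def2-TZVP and so changes by 0.7 kcal/mol.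

From 293 reactions of this class 397 pairs were formed and counted: by size, reaction energies shift by 4.3 kcal/mol in the median and differences change by 0.5 kcal/mol; eight in ten differences change by no more than 1.1 kcal/mol; a lower member can be named at B3LYP-D3(BJ)/def2-SVP in 300 pairs: at B3LYP-D3(BJ)/def2-TZVP the same member is lower in 274, the other in none, and the call is too close in 26; this pair is part of that count.

For one more pair from the class, the difference at B3LYP-D3(BJ)/def2-SVP is kept as the estimate at B3LYP-D3(BJ)/def2-TZVP, with 1.1 kcal/mol either way covering eight cases out of ten; in 274 of the 300 ranked pairs the lower member stays the same; for a single reaction energy the median shift is 4.3 kcal/mol, two times the difference's 0.5 kcal/mol or more; what is measured is the change of level, not the error of either level.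

Held against that rule, this pair's difference changes by 0.7 kcal/mol, within the rule's 1.1 kcal/mol; and the trifluoromethoxy member keeps the lower reaction energy from B3LYP-D3(BJ)/def2-SVP to B3LYP-D3(BJ)/def2-TZVP.

How often such an estimate holds was counted on some computed cases of the class; for further cases it may hold less often.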